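`CC(=O)OC[C:1]1(COC(C)=O)[N:4]=[N:8][CH2:5][S:6]1`

Two bonds have to break, C5-N8 and N4-C1, and no new bond has to form between atoms that start apart: `CC(=O)OC[C:1]1(COC(C)=O)[N:4]=[N:8][CH2:5][S:6]1>>CC(=O)OC[C-:1](COC(C)=O)[S+:6]=[CH2:5].[N:4]#[N:8]`. As drawn, from left to right, this step is a loss of dinitrogen from a 2,5-dihydro-1,3,4-thiadiazole to a reactive thiocarbonyl ylide, which goes on to a thiirane in the Barton-Kellogg olefination.

The reactant, `CC(=O)OC[C:1]1(COC(C)=O)[N:4]=[N:8][CH2:5][S:6]1`, is a neutral five-membered ring of C1, N4, N8, C5 and S6. N4 and N8 are joined by a double bond, N4 is bonded to C1, N8 is bonded to C5, and S6 closes the ring between C5 and C1. No ring atom bears a formal charge. C5 is a methylene carbon with two hydrogens. C1 has no hydrogen: besides N4 and S6 it carries two identical acetoxymethyl arms, each a methylene carbon joined through oxygen to an acetyl group.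

With C5-N8 and N4-C1 broken, the ring is gone and one molecule has become two. N8-N4 rises to a triple bond in dinitrogen, `N#N`. The other product, `[CH2:5]=[S+:6][C-:1](COC(C)=O)COC(C)=O`, is an open chain in which C5-S6 rises to a double bond, with C5 now a terminal methylene. S6 bears a formal positive charge. C1 bears a formal negative charge and is bonded to S6 and the two arms. These two charges stand on neighbouring atoms, and the ylide is neutral overall.

One level throughout, B3LYP-D3(BJ)/def2-SVP, geometries and harmonic frequencies included; 298.15 K, an ideal gas at 1 atm; in this class one molecule passes through the saddle point; each barrier is taken from the reactant at its lowest located minimum. Zero-point energy, thermal enthalpy and entropy all change on the way up; the first two changes, and minus the temperature times the third, make the electronic barrier a free energy of activation. This step's barrier is 25.5 kcal/mol in electronic energy and 23.1 kcal/mol in free energy: a correction of -2.4 kcal/mol. By itself the entropy term is -0.1 kcal/mol: on one molecule's way to the saddle point, translation and nearly all rotation stay as they were. The corrections of 36 counted steps of the class have a median of -2.4 kcal/mol; four fifths lie from -3.5 kcal/mol to -1.8 kcal/mol; the step told here lies inside that range. The class's lesson for a further step: electronic barrier less 2.4 kcal/mol for the barrier in free energy; a margin of 1.1 kcal/mol covered at least four in five counted steps. Here: 23.1 kcal/mol with the median correction, 23.1 kcal/mol by the calculation: 0.0 kcal/mol apart, inside the margin.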